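An unsubstituted phenyl ring on oxygen, a nitro-bearing aryl ring on nitrogen, one hydrogen on the carbon between them: that is what you can read off this reaction as drawn, `O=[N+]([O-])c1cccc(/[N:3]=[CH:2]/[O:7][c:1]2ccccc2)c1>>O=[N+]([O-])c1cccc([N:3]([CH:2]=[O:7])[c:1]2ccccc2)c1`. As drawn, from left to right, this step is a Chapman rearrangement.

What do you have on the left? Take the chain of reacting atoms in order: C1, O7, C2, N3. C1 is a carbon of the phenyl ring, and its two ring neighbours each carry a hydrogen, so the only group on C1 beyond its own ring is O7. O7 has two single bonds, one to C1 and one to C2. C2 bears its hydrogen and has a double bond to N3. N3 carries no hydrogen, and its remaining bond goes to the second ring.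

Where is the nitro group? It stands on that second ring, meta to the carbon that holds N3, with one ring carbon between the two positions. The nitro nitrogen carries a formal plus charge and one of its oxygens a formal minus charge, so the molecule as a whole is neutral. That group looks the same on both sides of the arrow.

Which bonds change? You can count them: one forms, one breaks, and two change their order. C1-O7 breaks. C1-N3 forms. O7-C2 rises to a double bond, and C2-N3 drops to a single bond. Every atom on the left stands on the right as well, so the two sides are isomers.

And what is new on the right? N3 now bears both rings and a formyl group, in which C2 keeps its hydrogen and O7 is bound to C2 alone.

Counted from the reactant at its lowest located minimum; in this class one molecule passes through the saddle point; all at B3LYP-D3(BJ)/def2-SVP, geometries and harmonic frequencies too, as an ideal gas at 298.15 K and 1 atm. A Gibbs free energy of activation adds to the electronic barrier the changes in zero-point energy, thermal enthalpy and, times minus the temperature, entropy. The barrier goes from 45.1 kcal/mol in electronic energy to 43.9 kcal/mol in free energy: by -1.2 kcal/mol. 127 reactions of the class are counted: their median correction is -1.0 kcal/mol, and four of five run from -1.7 kcal/mol to -0.5 kcal/mol; here it lies inside that range. What to try on a further reaction of the class: take off 1.0 kcal/mol, allow a margin of 0.7 kcal/mol; at least four cases in five stayed inside that. What the median correction gives here, 44.1 kcal/mol, misses the computed 43.9 kcal/mol by 0.2 kcal/mol: inside the margin.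

How often such an estimate holds was counted on some computed cases of the class; for further cases it may hold less often.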